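What happens when this aryl azide meets this alkyne with its ester group, and how high is the barrier on the way?

Let us begin with the drawing and take up the energies once the atoms are clear. Here is the reaction: `FC(F)(F)c1cccc([N:9]=[N+:2]=[N-:7])c1.COC(=O)C[C:4]#[CH:5]>>COC(=O)C[c:4]1[n:9](-c2cccc(C(F)(F)F)c2)[n:2][n:7][cH:5]1`.

Start with the azide chain, three nitrogens in a row. N9 is the nitrogen bonded to the benzene ring, and that ring carries a trifluoromethyl group meta to the azide. N2 is the central nitrogen, drawn with the formal positive charge, and N7 is the terminal nitrogen, drawn with the formal negative charge.

Now the alkyne. C4 carries a methylene group, and that methylene group leads straight to a methyl ester. C5 is the terminal carbon and bears one hydrogen.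

Across the arrow, N9-C4 and N7-C5 are the two new bonds. The aryl group on N9 and the methylene group on C4 now stand on neighbouring ring atoms, and C5 keeps its hydrogen. The product has a five-membered ring of three nitrogens and two carbons. C4-C5 is drawn as a triple bond in the alkyne and as a ring bond in the product, and N9-N2 and N2-N7 are each drawn as a double bond in the azide and as a ring bond in the product.

The step drawn here, read from left to right, is a 1,3-dipolar cycloaddition of an azide to an alkyne.

The drawing leaves two things open, and the calculation has to supply them: the place of the transition state along the path and the height of the barrier. The level is B3LYP-D3(BJ)/def2-SVP in the gas phase, the energies are given in electronic energy and a barrier is counted from the complex of the two partners, unless something else is named. By bond order is meant the Wiberg bond order in the IAO basis, by charge the IAO charge.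

Where does the transition state lie? The transition state lies at 29% of the stretch of the path in which the bonds change. At that point, look at N9-C4 and N7-C5: 29% into the stretch of the path in which the bonds change, the electronic energy at B3LYP-D3(BJ)/def2-SVP in the gas phase stands at 19.8 kcal/mol above the complex of the two partners; N9-C4 is 2.27 Å long (bond order 0.24), N7-C5 is 2.08 Å long (0.35).

How high is the barrier? The calculation gives a 19.8 kcal/mol barrier in electronic energy above the complex of the two partners at B3LYP-D3(BJ)/def2-SVP in the gas phase. Beside it stands a 24.6 kcal/mol barrier in electronic energy above the complex of the two partners at ωB97M-V/def2-TZVP//B3LYP-D3(BJ)/def2-SVP in the gas phase.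

And how far have the forming bonds come at the transition state, by bond order? The two forming bonds have made 23% of their change in bond order at the transition state, on average: by that measure (under 40% early, over 60% late) it is early; where it lies on the way, in per cent of the stretch, is another measure.

Follow the path on and look again at N9-C4 and N7-C5: 99% into the stretch of the path in which the bonds change, the electronic energy at B3LYP-D3(BJ)/def2-SVP in the gas phase stands at 52.2 kcal/mol below the complex of the two partners; N9-C4 is 1.46 Å long (bond order 1.14), N7-C5 is 1.38 Å long (1.28).

From the point at 99% of that stretch the energy has 11.0 kcal/mol yet to fall to the minimum at the product end of the path. The whole step has a -63.2 kcal/mol reaction energy in electronic energy between the minima at the two ends of the path at B3LYP-D3(BJ)/def2-SVP in the gas phase.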